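`C=[C:4](/[CH:1]=[CH:5]\C)[NH:2]C`

What does swapping one hydrogen on N2 for a methyl group do to a four-membered ring closure in which N2 itself makes the new bond?

Notes to self. The methyl member is `C=[C:4](/[CH:1]=[CH:5]\C)[NH:2]C>>C=[C:4]1[CH-:1][C@@H:5](C)[N@@H+:2]1C`; its reactant is `C=C(/C=C\C)NC`. The hydrogen member is `C=[C:4](/[CH:1]=[CH:5]\C)[NH2:2]>>C=[C:4]1[CH-:1][C@@H:5](C)[NH2+:2]1`, starting from `C=[C:4]([NH2:2])/[CH:1]=[CH:5]\C`. The one thing that varies is the group on N2. The varied group sits directly on a reacting atom: N2 is the atom that takes on a new bond.

Reading the drawings: N2 hangs on C4, C4 carries C1, and C1 is double-bonded to C5. N2-C5 forms, and that closes a ring of four atoms, N2, C4, C1 and C5. C1-C5 drops to a single bond. In the product N2 is drawn with a formal positive charge and C1 with a formal negative charge, a charge-separated ring made from a neutral open chain.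

Questions to carry along. How high is the climb in each member? How far has N2-C5 come at the top? What charge sits on N2 there? Where does the step end in energy?

Convention before any energy: energies are given in electronic energy at ωB97M-V/def2-TZVP//B3LYP-D3(BJ)/def2-SVP in the gas phase, unless something else is named, and a barrier is counted from the minimum at the reactant end of the path. For the climb, the calculation gives that going from the hydrogen member to the methyl member lowers the barrier in electronic energy above the minimum at the reactant end of the path at ωB97M-V/def2-TZVP//B3LYP-D3(BJ)/def2-SVP in the gas phase by 5.0 kcal/mol, from 69.4 kcal/mol to 64.4 kcal/mol.

Now the transition states, one item at a time. Convention again: charges are IAO charges and bond orders are Wiberg bond orders in the IAO basis, at B3LYP-D3(BJ)/def2-SVP. On the position along the path, the calculation finds that the transition state is late in both members. The bond that touches the changed atom is N2-C5, and I ask about it and its carbon end in one go: the two members are about the same in the share of its change in bond order that N2-C5 has made and the charge on C5, all at the transition state.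

Next the nitrogen that bears the changed group. Here the calculation says that the charge on N2 at the transition state of the hydrogen member, -0.33 e, is more negative than that at the transition state of the methyl member, -0.19 e.

Then the end point of the step, the charge-separated ring. According to the calculation, the reaction energy in electronic energy between the minima at the two ends of the path at ωB97M-V/def2-TZVP//B3LYP-D3(BJ)/def2-SVP in the gas phase for the hydrogen member, 58.1 kcal/mol, is higher than that for the methyl member, 51.6 kcal/mol.

A final check for later, the climbs at the level of the geometries themselves. For one ring closure the calculation gives a 70.3 kcal/mol barrier in electronic energy above the minimum at the reactant end of the path at B3LYP-D3(BJ)/def2-SVP in the gas phase for the hydrogen member. For the other it gives a 65.0 kcal/mol barrier in electronic energy above the minimum at the reactant end of the path at B3LYP-D3(BJ)/def2-SVP in the gas phase for the methyl member.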